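Exam question: for the step `c1ccccc1-c1noc(C[N:4](CCC[CH2:2][Br:7])CCCC)n1>>c1cccc(c1)-c1noc(C[N+:4]2([CH2:2]CCC2)CCCC)n1.[Br-:7]`, what is the barrier, and how long are the two changing bonds at the transition state?

Answer: the forecaster saw the structures, the bonds that change, the level and the medium, and it saw no number of the calculation. N4-C2 forms and C2-Br7 breaks. What happens here is a ring closure in which an amine displaces bromide from its own chain. In the reactant, N4 bears a butyl group, an oxadiazolylmethyl group and a four-carbon chain that carries the bromine. The product holds a five-membered ring with a positive nitrogen, and a bromide anion stands beside it.

The forecaster assumed that the lone pair of N4 should attack C2 from the back. The forecaster reasoned that a neutral molecule giving an ion pair in the gas phase should have its barrier raised by the charge separation. The forecaster argued that the weak carbon-halogen bond of a good leaving group should lower the barrier. The forecaster judged that closing a five-membered ring should be favourable, though the tether should bend the attack away from linear. The forecaster thought that the oxadiazolylmethyl group should make N4 a weaker nucleophile, while its polarisable ring might help carry the positive charge. The forecaster expected C2-Br7 to be strongly stretched at the transition state, with bromide carrying much of its negative charge. N4-C2 should be clearly longer there than in the product, though a little tightened by the short tether. The forecaster concluded with one figure for the barrier and one length for each of these bonds.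

OrbMol v2 (a neural network potential) supplied both geometries and energies. For all energies here, gas-phase electronic energy is meant, measured from the minimum at the start of the path. For the ring closure the calculation shows a barrier that comes to 26.9 kcal/mol. The blind forecast of 25.0 kcal/mol for the barrier ended up 1.9 kcal/mol too low. The step comes with a reaction energy of 5.7 kcal/mol from one end of the path to the other, where the products stay together as an ion pair. One initial conformer lies behind the barrier.

Now the two changing bonds. Bond orders are Wiberg's, taken from GFN2-xTB. The saddle point shows N4-C2 with a bond order of 0.37 at the saddle and C2-Br7 with a bond order of 0.51.

Next, the lengths of the breaking bond. The optimised structures have C2-Br7 of length 1.95 Å at the reactant end of the path and C2-Br7 measuring 2.56 Å at the transition state. The guess of 2.60 Å for C2-Br7 turned out 0.04 Å too long.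

The forming bond remains, with N4-C2 at 1.97 Å at the saddle and N4-C2 measuring 1.53 Å at the product end of the path. The blind forecast of 2.05 Å for N4-C2 in the transition state turned out 0.08 Å too long. The potential imitates ωB97M-V/def2-TZVPD. The reaction energy is uphill only because nothing solvates the ions in the gas phase: in a polar solvent such a ring closure runs downhill, to the ammonium salt.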